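Bonds to track in `C[C:2](C)([CH2:5][CH:3]=[CH2:8])[CH:6]=[CH2:1]>>C[C:2](C)=[CH:6][CH2:1][CH2:8][CH:3]=[CH2:5]`: C8-C1 has to be made and C5-C2 has to be broken. The step drawn here, read from left to right, is a Cope rearrangement.

Note to self, reading the left side: the reactant is an open-chain diene with six carbons in its backbone, running C8, C3, C5, C2, C6, C1, and two methyl groups on C2. Those methyl groups are the only substituents on the backbone, and neither is a reacting atom. The molecule has no heteroatom and no formal charge. C8 and C1 are the methylene ends of the two alkenes, and C3 and C6 each carry one hydrogen. C5 is a methylene between C3 and C2. C2 carries no hydrogen: its four neighbours are the two methyl carbons, C5 and C6.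

Now the changes, as drawn. C8-C1 forms, joining the two methylene ends. C5-C2 breaks, which cuts the backbone between the methylene and the carbon with the methyl groups. C8-C3 drops to a single bond, and C6-C1 drops to a single bond. C3-C5 rises to a double bond, and C2-C6 rises to a double bond. At the saddle point the reacting atoms C1, C2, C3, C5, C6 and C8 form a ring of six atoms, a chair.

New in the product: C1 and C8 are now two linked methylene carbons, C5 is the methylene end of an alkene, and C2 bears its two methyl groups on a double bond to C6.

Electronic energies in the gas phase, barriers from the reactant at its lowest located minimum; both levels on geometries from B3LYP-D3(BJ)/def2-SVP. The barrier of this step: 33.8 kcal/mol at B3LYP/def2-SVP; 31.2 kcal/mol at B3LYP-D3(BJ)/def2-SVP; the move, -2.6 kcal/mol. In its class, 506 steps computed alike, the same change comes to -2.6 kcal/mol in the median and to between -5.0 kcal/mol and -1.6 kcal/mol in eight of ten: this step lies inside that span. For a next step of this class computed alike: add the class's median to the barrier at B3LYP/def2-SVP and allow for 2.4 kcal/mol: so near the sum came to the barrier at B3LYP-D3(BJ)/def2-SVP in eight of ten or more of these steps. Held against this step: the sum, 31.2 kcal/mol, lies 0.0 kcal/mol from the barrier at B3LYP-D3(BJ)/def2-SVP, 31.2 kcal/mol: inside the allowance.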